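The forecaster thought at once of one group, the ring that bears the methoxy substituent. Let us put the whole step on the board and read it slowly: `COc1ccc([C@H:8]([CH2:2][CH:6]=[CH2:1])[CH:9]=[CH2:5])cc1>>COc1ccc(/[CH:8]=[CH:9]\[CH2:5][CH2:1][CH:6]=[CH2:2])cc1`. The step drawn here, read from left to right, is a Cope rearrangement.

We walk along the drawing atom by atom. In the reactant the six carbons C1, C6, C2, C8, C9 and C5 make an open chain. C1 is doubly bonded to C6, and C5 is doubly bonded to C9, so both ends of the chain are methylene carbons. C8 sits in the middle of the chain, next to C2 and C9, and it carries the para-methoxyphenyl ring. Across the arrow, C2-C8 breaks and C1-C5 forms, joining the two methylene ends. C1-C6 drops to a single bond, and C9-C5 drops to a single bond. C6-C2 rises to a double bond, and C8-C9 rises to a double bond. The ring now stands on a double bond, drawn cis, and the far end of the product chain is a vinyl group.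

Now we follow the forecaster, who had only this drawing. It reasoned that the aryl ring on C8 should stabilise the radical character developing at that carbon. That stabilisation would lower the barrier relative to an unsubstituted hexadiene. The forecaster expected the methoxy group to add a small further stabilisation at the benzylic position. It also reasoned that the cis double bond would put the aryl group pseudo-axial in the chair, and that this would give part of the gain back. The forecaster reasoned from the barrier of a plain hexadiene, subtracting for the benzylic effect and adding back for the axial aryl group. On the lengths, C2-C8 should be stretched further than C1-C5, because the aryl group should ease that cleavage. The forming bond would join two unsubstituted terminal carbons and should feel the aryl group less. Both bonds should be made and broken to comparable degrees, so the forecaster expected a central transition state.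

Now we turn to the calculation. The optimised saddle point has the six reacting atoms in a ring, a chair, with a single imaginary frequency of 471i cm-1.

Energies come next, and we fix their ground. What follows is electronic energy at ωB97M-V/def2-TZVP on geometries from B3LYP-D3(BJ)/def2-SVP in the gas phase, with each barrier counted from the reactant at its lowest located minimum, wherever nothing else is named. For the climb to that saddle point the calculation gives a barrier that comes to 39.3 kcal/mol in electronic energy above the reactant at its lowest located minimum at ωB97M-V/def2-TZVP//B3LYP-D3(BJ)/def2-SVP in the gas phase. The blind forecast of 30.0 kcal/mol for the barrier in electronic energy above the reactant at its lowest located minimum at ωB97M-V/def2-TZVP//B3LYP-D3(BJ)/def2-SVP in the gas phase was 9.3 kcal/mol too low. Across the whole step we then have a -2.1 kcal/mol reaction energy in electronic energy between the reactant and the product, each at its lowest located minimum at ωB97M-V/def2-TZVP//B3LYP-D3(BJ)/def2-SVP in the gas phase.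

Back to the geometry, and to the bond that is being made. The optimised structure has a C1-C5 distance of 2.18 Å at the transition state, and the bond ends at a C1-C5 distance of 1.54 Å at the product end of the path. The blind forecast of 2.05 Å for C1-C5 at the transition state was 0.13 Å too short, which counts as a hit.

The bond that goes starts from a C2-C8 distance of 1.55 Å at the reactant end of the path and stands at a C2-C8 distance of 2.14 Å at the transition state. On this breaking bond, the forecast of 2.15 Å for C2-C8 was 0.01 Å too long, which counts as a hit.

Distances alone leave our picture of the bonding open, so we want a second measure on the board: the bond orders are of Wiberg's kind, in the IAO basis and the charges are IAO charges, at B3LYP-D3(BJ)/def2-SVP. The saddle point carries a bond order of 0.40 for C1-C5 at the transition state and a bond order of 0.43 for C2-C8. Around the ring we read a bond order of 1.43 for C6-C2 and a bond order of 1.49 for C1-C6. On the other side stand a bond order of 1.38 for C8-C9 and a bond order of 1.50 for C9-C5.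

We can also look at the two methylene ends that are being joined. One of them pairs C1 with a charge of -0.30 e at the reactant end of the path with C1 with a charge of -0.26 e at the transition state. Its partner shows C5 with a charge of -0.30 e at the reactant end of the path and C5 with a charge of -0.26 e at the transition state.

What remains is the overall look of the saddle point. C1-C5 has covered 40% of the way to its product bond order, and C2-C8 has covered 56% of the way to its product bond order. The two forming and breaking bonds have made 48% of their change in bond order on average, and the calculation adds a synchronicity of 0.84 at the transition state. C1-C5 makes up 54% of the stretching of the two forming and breaking bonds in the imaginary mode, and C2-C8 makes up 46% of the stretching of the two forming and breaking bonds in the imaginary mode. The path has a single stage. The blind forecast that the transition state would be central holds: the transition state is central.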